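`CC(C)/[CH:6]=[S+:8]/[O-:7].c1cc([CH:1]=[CH2:5])cs1>>CC(C)[C@@H:6]1[S:8][O:7][C@@H:1](c2ccsc2)[CH2:5]1`

`CC(C)/[CH:6]=[S+:8]/[O-:7].CN(C)C(=O)[CH:1]=[CH2:5]>>CC(C)[C@H:6]1[S:8][O:7][C@H:1](C(=O)N(C)C)[CH2:5]1`

As drawn, from left to right, either reaction is a 1,3-dipolar cycloaddition of a sulfine (a thiocarbonyl oxide) to an alkene.

The single change: the group on C1, a 3-thienyl group in the 3-thienyl member and a dimethylcarbamoyl group in the dimethylcarbamoyl member. In the 3-thienyl member, C1 is bonded to a carbon of a thiophene ring; in the dimethylcarbamoyl member, it is bonded to the carbonyl carbon of an amide whose nitrogen carries two methyl groups. Both alkenes have C1 double-bonded to C5, and C5 is a methylene end. The other partner is the same sulfine in both: C6 carries one hydrogen and an isopropyl group and is double-bonded to S8, which has a formal positive charge and is bonded to O7, which has a formal negative charge. Two bonds form in each reaction: C6-C5 and O7-C1. C6-S8 drops to a single bond, and C5-C1 drops to a single bond. No bond is broken outright as drawn. The changed group sits directly on a reacting atom: C1 takes on the new bond to O7. Each product is an uncharged saturated five-membered ring running C6, S8, O7, C1, C5 and back to C6, with the isopropyl group on C6 and the varied group on C1.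

A barrier means, for both members, the height above the separated molecules; all barriers here are electronic energies in the gas phase; no lower barrier is named where the two lie within 1.0 kcal/mol; the energies at both levels rest on the geometries optimised at B3LYP-D3(BJ)/def2-SVP.

At M06-2X/def2-TZVP the barrier is 17.6 kcal/mol for the 3-thienyl member and 12.9 kcal/mol for the dimethylcarbamoyl member; the dimethylcarbamoyl member's is the lower by 4.7 kcal/mol.

The 3-thienyl member's barrier stands at 18.2 kcal/mol and the dimethylcarbamoyl member's at 13.4 kcal/mol at ωB97M-V/def2-TZVP; the dimethylcarbamoyl member's is the lower by 4.8 kcal/mol.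

The 3-thienyl member's barrier moves by +0.6 kcal/mol from M06-2X/def2-TZVP to ωB97M-V/def2-TZVP, the dimethylcarbamoyl member's by +0.5 kcal/mol; with its sign, as the dimethylcarbamoyl member's barrier less the 3-thienyl member's, the gap reads -4.7 kcal/mol and then -4.8 kcal/mol: a move of 0.1 kcal/mol.

Among 481 counted pairs that 378 reactions of the class form, the same change of level moves a barrier by 0.3 kcal/mol in the median and a pair's gap by 0.2 kcal/mol, sizes without sign; eight of ten gaps move by 0.4 kcal/mol or less; among the 337 pairs with a called gap at M06-2X/def2-TZVP the order is the same at ωB97M-V/def2-TZVP for 320, the other way round for none and too close to call for 17; this pair is among those counted.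

For a further pair of this class, take the gap at M06-2X/def2-TZVP as the estimate of the gap at ωB97M-V/def2-TZVP, usually to within 0.4 kcal/mol; a single barrier moves further, though by less than twice as much: 0.3 kcal/mol in the median against 0.2 kcal/mol; these numbers are on the change of level alone, not on how true either level is.

With 0.1 kcal/mol, the move of this pair's gap lies within the allowance of 0.4 kcal/mol; and the order stands: the lower barrier is the dimethylcarbamoyl member's at M06-2X/def2-TZVP and at ωB97M-V/def2-TZVP.

How often such an estimate holds was counted on some computed cases of the class; for further cases it may hold less often.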